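I begin with what the forecaster had in front of it. It had the structures, the bonds that change, the level of theory, the medium and the question. It had no number from the calculation: no energy, no length, no bond order. So I look at what it looked at. The step is drawn like this: `O=C1CC[N+:4](=[CH2:9])[N-:3]1.NC(=O)[CH:5]=[CH2:7]>>NC(=O)[C@@H:5]1[N:3]2C(=O)CC[N:4]2[CH2:9][CH2:7]1`.

The step drawn here, read from left to right, is a 1,3-dipolar cycloaddition of an azomethine imine to an alkene.

Partner A is `[CH2:9]=[N+:4]1CCC(=O)[N-:3]1`, which bears N3, N4 and C9, and partner B is `[CH2:7]=[CH:5]C(N)=O`, which bears C5 and C7.

Now I read the drawing and commit to it. Partner A has a five-membered ring. N3 carries the negative charge and is bonded to the ring's carbonyl carbon. N4 carries the positive charge and has a double bond to C9, a methylene end outside the ring. Partner B has a double bond between C5 and C7. C7 is a methylene end, and C5 bears the carbamoyl group. Each partner brings two reacting ends. Partner A brings N3 and C9, joined through N4. Partner B brings C5 and C7. Two bonds form: C9-C7 and N3-C5. C9-N4 drops to a single bond. C7-C5 drops to a single bond. The product has two five-membered rings that share a nitrogen-nitrogen bond.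

That is the drawing. Next comes the forecaster's reasoning, in short. The forecaster reasoned that the electronic push should run from the dipole's highest occupied orbital into the alkene's lowest unoccupied orbital. It argued that the largest coefficient on the acceptor side should sit on C7. It judged C9 to be the better partner for a carbon-carbon bond. The forecaster expected C9-C7 to be more advanced than N3-C5 at the transition state. It guessed one length for each of these two bonds, with the longer one for N3-C5. The forecaster thought the lactam ring would stabilise the dipole. It thought the alkene would be only mildly activated. It guessed the barrier above the complex of the two partners from those two points. It concluded that the transition state would be central.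

I take these one at a time. How high is the climb?

Unless the sentence names something else, read every energy as electronic energy at ωB97M-V/def2-TZVP on geometries from B3LYP-D3(BJ)/def2-SVP in the gas phase and every barrier as measured from the complex of the two partners.

For this step the calculation gives a 12.8 kcal/mol barrier at ωB97M-V/def2-TZVP//B3LYP-D3(BJ)/def2-SVP in the gas phase, in electronic energy, above the complex of the two partners. The blind forecast of 12.0 kcal/mol for the barrier in electronic energy above the complex of the two partners at ωB97M-V/def2-TZVP//B3LYP-D3(BJ)/def2-SVP in the gas phase came out 0.8 kcal/mol too low, which counts as a hit.

Then the step as a whole. Across it the calculation has a reaction energy of -34.7 kcal/mol at ωB97M-V/def2-TZVP//B3LYP-D3(BJ)/def2-SVP in the gas phase, in electronic energy, between the minima at the two ends of the path. The path has a single stage. Its saddle point carries a single imaginary frequency of 352i cm-1. Of the stretching of the two forming bonds in the imaginary mode, C9-C7 makes up 78%.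

I want the geometry next. I start with the bond between the two methylene ends. The optimised structure has C9-C7 measuring 2.13 Å at the transition state. The forecast of 2.18 Å for C9-C7 came out 0.05 Å too long, which counts as a hit.

Now the other new bond, at the nitrogen end. The same structure has N3-C5 measuring 2.33 Å. The forecast of 2.45 Å for N3-C5 came out 0.12 Å too long, which counts as a hit.

For scale I want the finished ring. The product has C9-C7 measuring 1.54 Å at the product end of the path and N3-C5 measuring 1.45 Å.

Lengths alone leave me one question short, so I turn to the electrons shared in each bond. Bond orders are Wiberg bond orders in the IAO basis and charges are IAO charges, at B3LYP-D3(BJ)/def2-SVP. The saddle point shows a bond order of 0.42 for C9-C7 at the transition state and a bond order of 0.23 for N3-C5. The two bonds drawn double in the partners show a bond order of 1.36 for C9-N4 and a bond order of 1.53 for C7-C5.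

How far along is the step at the saddle point? C9-C7 has covered 41% of the way to its product bond order, and N3-C5 has covered 24% of the way to its product bond order. On average the two forming bonds stand at 33% of their change in bond order. The blind forecast that the transition state would be central does not hold: the saddle point is early.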